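`C/[CH:8]=[CH:4]/[CH:6]=[CH:2]/C#N.FC(F)(F)[CH:9]=[O:5]`

Question: what does replacing the methyl group on C9 of the aldehyde by a trifluoromethyl group do to the barrier of its endo ring closure with the cyano-substituted diene, and what differs at the two transition states?

The diene `C/[CH:8]=[CH:4]/[CH:6]=[CH:2]/C#N` carries a methyl group on C8 and a cyano group on C2. The aldehyde is `FC(F)(F)[CH:9]=[O:5]` in the trifluoromethyl member and `C[CH:9]=[O:5]` in the methyl member. C2-C9 forms and C8-O5 forms, which closes a six-membered ring with one oxygen atom in it, `C[C@@H:8]1[CH:4]=[CH:6][C@H:2](C#N)[C@H:9](C(F)(F)F)[O:5]1` or `C[C@@H:8]1[CH:4]=[CH:6][C@H:2](C#N)[C@H:9](C)[O:5]1`. The varied group sits directly on C9, an atom that gains a bond, and next to O5.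

The forecaster reasoned that the barrier would depend on how readily C9 accepts electron density from the diene end. It reasoned that a methyl group should feed electron density into the carbonyl group and make C9 a poorer acceptor. A trifluoromethyl group was expected to do the reverse, and it should also steady negative character on O5. The forecaster expected the trifluoromethyl member to have the lower barrier by a clear margin.

As a convention, energies are given in electronic energy at ωB97M-V/def2-TZVP//B3LYP-D3(BJ)/def2-SVP in the gas phase, unless something else is named, and a barrier is counted from the separated molecules. On the order of the two members, the blind forecast that the trifluoromethyl member would have the lower barrier holds: the barrier in electronic energy above the separated molecules at ωB97M-V/def2-TZVP//B3LYP-D3(BJ)/def2-SVP in the gas phase for the methyl member, 23.0 kcal/mol, is higher than that for the trifluoromethyl member, 17.6 kcal/mol. From one member to the other, the barrier in electronic energy above the separated molecules at ωB97M-V/def2-TZVP//B3LYP-D3(BJ)/def2-SVP in the gas phase of the trifluoromethyl member lies 5.4 kcal/mol below that of the methyl member. Regarding the size of that difference, the blind forecast of 6.0 kcal/mol for the gap by which the trifluoromethyl member would lie below the other, both barriers taken in electronic energy above the separated molecules at ωB97M-V/def2-TZVP//B3LYP-D3(BJ)/def2-SVP in the gas phase, came out 0.6 kcal/mol too large, which counts as a hit.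

Now the transition states, each a ring of six reacting atoms. The varied group stands on C9. The bond to ask about at this point is C2-C9: C2-C9 at the transition state of the trifluoromethyl member, 2.06 Å, is shorter than that bond at the transition state of the methyl member, 2.10 Å. At the oxygen end, C8-O5 at the transition state of the methyl member, 1.94 Å, is shorter than that bond at the transition state of the trifluoromethyl member, 2.03 Å. For what comes next, the bond orders are of Wiberg's kind, in the IAO basis, at B3LYP-D3(BJ)/def2-SVP. In terms of progress, the mean share of their change in bond order that the two forming bonds have made at the transition state of the methyl member, 43%, and that at the transition state of the trifluoromethyl member, 41%, are about the same, and the transition state is central in both members. On how evenly the bonds change, the synchronicity at the transition state of the trifluoromethyl member, 0.86, is smaller than that at the transition state of the methyl member, 0.97. At the end of the step, the reaction energy in electronic energy between the separate, relaxed molecules of the two sides at ωB97M-V/def2-TZVP//B3LYP-D3(BJ)/def2-SVP in the gas phase for the methyl member, -24.6 kcal/mol, is higher than that for the trifluoromethyl member, -29.5 kcal/mol. With the geometry's own method, the barrier in electronic energy above the separated molecules at B3LYP-D3(BJ)/def2-SVP in the gas phase for the methyl member, 18.9 kcal/mol, is higher than that for the trifluoromethyl member, 12.3 kcal/mol.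

Which length at the transition state goes with the barrier in this pair?

In this pair the lower barrier in electronic energy above the separated molecules at ωB97M-V/def2-TZVP//B3LYP-D3(BJ)/def2-SVP in the gas phase goes with the longer C8-O5 distance at the transition state.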